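Draw the two partners side by side and start with what sits on the reacting carbons. The furan `CC(=O)N[c:4]1[cH:3][cH:1][cH:5]o1` carries an acetamido group on C4, one of the two ring carbons joined to the oxygen, and the nitrogen of that group is bonded straight to C4. The other carbon beside the ring oxygen, C5, carries only a hydrogen. C3 stands next to C4, and C1 stands next to C5. The alkene `[CH2:2]=[CH:6]C(N)=O` has a carboxamide group on C6, and C2 is its bare methylene end. One reacting carbon on each partner bears a group, and the other one does not.

The furan reacts through C4 and C5, the alkene through C6 and C2, and there are two ways to pair them. The ortho paths close C4-C6 and C5-C2, as in `CC(=O)N[c:4]1o[cH:5][cH:1][cH:3]1.NC(=O)[CH:6]=[CH2:2]>>CC(=O)N[C@:4]12O[C@H:5]([CH:1]=[CH:3]1)[CH2:2][C@@H:6]2C(N)=O`, and the two substituted carbons end up as neighbours. The meta paths close C4-C2 and C5-C6, as in `CC(=O)N[c:4]1o[cH:5][cH:1][cH:3]1.NC(=O)[CH:6]=[CH2:2]>>CC(=O)N[C@@:4]12O[C@@H:5]([CH:1]=[CH:3]1)[C@@H:6](C(N)=O)[CH2:2]2`, and the acetamido carbon ends up bonded to the methylene end. Each pairing comes in an endo and an exo form, which makes four paths from the same starting structures. The rest of the bookkeeping is shared: C3-C1 rises to a double bond, while C4-C3 and C1-C5 drop to single bonds, and the alkene bond drops to a single bond as well. At the transition state the reacting atoms form a ring of six atoms, and in every product the ring oxygen bridges C4 and C5.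

The forecaster reasoned that the acetamido nitrogen would push electron density into the furan and that the carboxamide group would pull it out of the alkene. It reasoned that C5 would then be the most nucleophilic carbon and C2 the most electrophilic one. The forecaster expected that the ortho paths would sit below the meta paths because they pair these two carbons. In each pair the forecaster expected the endo path to lie slightly below the exo path, since the carboxamide group would gain overlap with the furan. The forecaster expected that the split between ortho and meta would be larger than the split between endo and exo.

Energies are given in electronic energy at ωB97M-V/def2-TZVP//B3LYP-D3(BJ)/def2-SVP in the gas phase, unless something else is named, and a barrier is counted from the separated molecules. As for the four barriers, the blind forecast that the barriers would rise in the order the endo ortho path, the exo ortho path, the endo meta path and the exo meta path does not hold: in rising order of the barrier in electronic energy above the separated molecules at ωB97M-V/def2-TZVP//B3LYP-D3(BJ)/def2-SVP in the gas phase: the exo ortho path, 12.3 kcal/mol; the endo ortho path, 17.3 kcal/mol; the endo meta path, 18.4 kcal/mol; the exo meta path, 19.5 kcal/mol.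

Within the ortho pair, the exo ortho path is favoured over the endo ortho path, of the paths computed, and the barrier in electronic energy above the separated molecules at ωB97M-V/def2-TZVP//B3LYP-D3(BJ)/def2-SVP in the gas phase of the exo ortho path lies 5.0 kcal/mol below that of the endo ortho path. Turning to the endo meta path, the barrier in electronic energy above the separated molecules at ωB97M-V/def2-TZVP//B3LYP-D3(BJ)/def2-SVP in the gas phase of the endo meta path lies 6.1 kcal/mol above that of the exo ortho path. For the exo meta path, the barrier in electronic energy above the separated molecules at ωB97M-V/def2-TZVP//B3LYP-D3(BJ)/def2-SVP in the gas phase of the exo ortho path lies 7.2 kcal/mol below that of the exo meta path.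

What do the two new bonds look like at each transition state? Bond orders are Wiberg bond orders in the IAO basis, at B3LYP-D3(BJ)/def2-SVP.

Take the endo ortho path. C4-C6 at the transition state of the endo ortho path, 2.60 Å, is longer than C5-C2, 1.85 Å. Counted as progress toward the product, C4-C6 has covered 20% of the way to its product bond order at the transition state of the endo ortho path, and C5-C2 has covered 62% of the way to its product bond order. Put in one line, C5-C2 is further along than C4-C6 at the transition state of the endo ortho path. As a point on the path, the transition state of the endo ortho path is central.

The exo ortho path joins the same pairs of carbons. C4-C6 at the transition state of the exo ortho path, 2.62 Å, is longer than C5-C2, 1.86 Å. Along the way to the product, C4-C6 has covered 18% of the way to its product bond order at the transition state of the exo ortho path, and C5-C2 has covered 62% of the way to its product bond order. Here too, C5-C2 is further along than C4-C6 at the transition state of the exo ortho path. Placed on the path, the transition state of the exo ortho path is early.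

On the meta paths the alkene carbons swap partners. For the endo form, C5-C6 at the transition state of the endo meta path, 2.25 Å, is longer than C4-C2, 2.01 Å. The progress figures are these: C4-C2 has covered 51% of the way to its product bond order at the transition state of the endo meta path, and C5-C6 has covered 38% of the way to its product bond order. In the optimised structure, the transition state of the endo meta path is central.

The exo form has its own pair of distances: C4-C2 at the transition state of the exo meta path, 2.04 Å, is shorter than C5-C6, 2.17 Å. In bond order, C4-C2 has covered 50% of the way to its product bond order at the transition state of the exo meta path, and C5-C6 has covered 43% of the way to its product bond order. On the path, the transition state of the exo meta path is central.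

Now the products of the four paths: in rising order of the reaction energy in electronic energy between the separate, relaxed molecules of the two sides at ωB97M-V/def2-TZVP//B3LYP-D3(BJ)/def2-SVP in the gas phase: the exo ortho path, -19.7 kcal/mol, and the exo meta path, -19.6 kcal/mol, and the endo ortho path, -19.5 kcal/mol, about the same; the endo meta path, -16.6 kcal/mol.

A second set of barriers stands beside these. For the ortho pair the calculation has a barrier of 7.0 kcal/mol in electronic energy above the separated molecules at B3LYP-D3(BJ)/def2-SVP in the gas phase on the exo ortho path beside a barrier of 11.5 kcal/mol in electronic energy above the separated molecules at B3LYP-D3(BJ)/def2-SVP in the gas phase on the endo ortho path. The meta pair comes to a barrier of 15.7 kcal/mol in electronic energy above the separated molecules at B3LYP-D3(BJ)/def2-SVP in the gas phase on the endo meta path and a barrier of 15.9 kcal/mol in electronic energy above the separated molecules at B3LYP-D3(BJ)/def2-SVP in the gas phase on the exo meta path.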